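What barrier does the step `C1CC[S:4]C1.c1ccc([CH2:8][F:3])cc1>>c1ccc([CH2:8][S+:4]2CCCC2)cc1.[F-:3]` have, how long are its two changing bonds at the transition state, and what does that transition state look like?

A forecaster had the structures in front of it, along with the bonds that change, the level, the medium and the question; the numbers of the calculation stayed hidden from it. The step drawn here, read from left to right, is a bimolecular alkylation of a sulfide by an alkyl halide to a sulfonium salt. Partner A is `C1CC[S:4]C1`, which bears S4, and partner B is `[F:3][CH2:8]c1ccccc1`, which bears F3 and C8. In partner A, S4 is joined to two ring carbons. In partner B, C8 is joined to F3 and to a phenyl ring. S4-C8 forms and C8-F3 breaks. Two neutral molecules become a sulfonium cation and a fluoride anion.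

The forecaster pictured S4 attacking C8 from the side opposite F3. It reasoned that the continuum medium would favour the ionic products over the neutral reactants. The forecaster judged fluoride a poor leaving group and the carbon-fluorine bond strong, and it expected the step to be uphill in free energy. The phenyl ring should ease the climb by spreading the partial positive charge at C8. The forecaster argued that this help would fall short of making up for the leaving group. It also reasoned that two molecules combining would lose translational entropy. From these points the forecaster judged what the barrier would be.

The same points should shape the geometry. With a poor leaving group and an uphill step, the transition state should resemble the products. C8-F3 should be stretched beyond its normal length, and S4-C8 should be fairly advanced toward its own. The forecaster compared the stretch of the breaking bond with the remaining extension of the forming bond. It concluded that the transition state would be late.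

Now the calculation. The path runs in one stage. Unless something else is named, an energy here is a free energy (harmonic, 1 M) at PBE0-D3(BJ)/def2-TZVP on geometries from B3LYP-D3(BJ)/ma-def2-SVP (with p functions on hydrogen) in a conductor-like polarizable continuum model of acetonitrile, and a barrier is counted from the separated molecules; the geometries were optimised in that medium too. Electronic energy alone gives a barrier of 17.8 kcal/mol in electronic energy above the separated molecules at B3LYP-D3(BJ)/ma-def2-SVP (with p functions on hydrogen) in a conductor-like polarizable continuum model of acetonitrile. Free energy gives a barrier of 35.8 kcal/mol in free energy (harmonic, 1 M) above the separated molecules at PBE0-D3(BJ)/def2-TZVP//B3LYP-D3(BJ)/ma-def2-SVP (with p functions on hydrogen) in a conductor-like polarizable continuum model of acetonitrile. The blind forecast of 33.0 kcal/mol for the barrier in free energy (harmonic, 1 M) above the separated molecules at PBE0-D3(BJ)/def2-TZVP//B3LYP-D3(BJ)/ma-def2-SVP (with p functions on hydrogen) in a conductor-like polarizable continuum model of acetonitrile was 2.8 kcal/mol too low.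

Next, the cost of reaching the saddle point, partner by partner. The electronic distortion energy of partner A at B3LYP-D3(BJ)/ma-def2-SVP (with p functions on hydrogen) in a conductor-like polarizable continuum model of acetonitrile, 0.2 kcal/mol, is smaller than that of partner B, 35.4 kcal/mol. The calculation sets beside these an electronic interaction energy of -17.9 kcal/mol between the two distorted partners at the transition state at B3LYP-D3(BJ)/ma-def2-SVP (with p functions on hydrogen) in a conductor-like polarizable continuum model of acetonitrile. The frontier orbitals of the separate partners include the HOMO of partner A at -6.2 eV at B3LYP-D3(BJ)/ma-def2-SVP (with p functions on hydrogen) and the LUMO of partner B at -1.0 eV at B3LYP-D3(BJ)/ma-def2-SVP (with p functions on hydrogen). On the two possible pairings of the partners, the gap from the HOMO of partner A to the LUMO of partner B at B3LYP-D3(BJ)/ma-def2-SVP (with p functions on hydrogen), 5.2 eV, is smaller than the gap from the HOMO of partner B to the LUMO of partner A at B3LYP-D3(BJ)/ma-def2-SVP (with p functions on hydrogen), 7.6 eV.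

Then the geometry of the saddle point. For the new bond, the optimised structures have S4-C8 at 1.86 Å at the product end of the path and S4-C8 at 2.40 Å at the transition state. The forecast of 2.30 Å for S4-C8 was 0.10 Å too short, which counts as a hit. For the bond that breaks, the calculation reports C8-F3 at 1.43 Å at the reactant end of the path and C8-F3 at 2.14 Å at the transition state. The forecast of 1.95 Å for C8-F3 was 0.19 Å too short.

The electronic structure of the same point remains. The charges are IAO charges and the bond orders are of Wiberg's kind, in the IAO basis, at B3LYP-D3(BJ)/ma-def2-SVP (with p functions on hydrogen). The computed values are a bond order of 0.46 for S4-C8 at the transition state and a bond order of 0.22 for C8-F3. S4-C8 stands at 49% of its change in bond order, and C8-F3 stands at 77% of its change in bond order. The two forming and breaking bonds have made 63% of their change in bond order on average. As for the look of the transition state, the blind forecast that the transition state would be late holds: this is a late transition state.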